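`C[C@@H]1C(C)(C)[CH2:3][O:9]1`

Which bonds must be made and broken at H3a-H3b, C3-H3a, C3-H3b and O9-C3 in the step `C[C@@H]1C(C)(C)[CH2:3][O:9]1>>C[C@@H]1C(C)(C)[C-:3]=[O+:9]1.[H][H]`, and what correction does its barrier carry? The steps of one class all share one pattern of changing bonds between the same elements; in this step a hydrogen-hydrogen bond forms, two carbon-hydrogen bonds break and a carbon-oxygen single bond becomes a double bond; the members are steps that start from one molecule, taken from two public data sets and computed anew. Membership goes by the changing bonds and by which of them share an atom, not by what else the molecule bears; the largest member has 8 non-hydrogen atoms. The reactant is an oxetane: a saturated four-membered ring of one oxygen and three carbons, with three methyl groups on those carbons. C3 is the methylene carbon of the ring; it bears H3a and H3b and is bonded to O9 and to the ring carbon that carries two methyl groups. The other ring neighbour of O9 carries the third methyl group and one hydrogen, and it is the stereocentre of the drawing. H3a-H3b forms, and C3-H3a and C3-H3b break, so both hydrogens of the new molecule come from C3. O9-C3 rises to a double bond. The products are dihydrogen and a cyclic species in which C3 carries a formal negative charge and has lost both its hydrogens, while O9 carries a formal positive charge and the double bond to C3. At the saddle point, C3, H3a and H3b form a ring of three atoms, and O9 lies outside it. The two barriers told here count from the minimum at the reactant end of the path; in this class one molecule passes through the saddle point; all at B3LYP-D3(BJ)/def2-SVP in the gas phase, the geometries and harmonic frequencies too. Vibrations keep half a quantum each even at absolute zero: the zero-point energy; its change on the way to the saddle point goes into the barrier. This step has an electronic barrier of 86.9 kcal/mol; with zero-point energy it stands at 80.4 kcal/mol: a correction of -6.5 kcal/mol. Counted over 64 of the class's steps, the correction has a median of -6.6 kcal/mol; the middle four fifths reach from -7.0 kcal/mol to -6.3 kcal/mol; the step told here lies inside that range. An estimate for a further step of the class: its electronic barrier with 6.6 kcal/mol taken off, give or take 0.4 kcal/mol; at least four counted steps in five bear that out. For this step the median correction gives 80.3 kcal/mol, the computed barrier 80.4 kcal/mol: a gap of 0.1 kcal/mol, inside the margin.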